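The reaction as drawn, `C[C:1](O)=[C:2](C)C.N[CH:3]=[O:5]>>C[C:1]1(O)[CH:3](N)[O:5][C:2]1(C)C`, starts from an enol and formamide: a hydroxyl group and a methyl group sit on C1, two methyl groups sit on C2, and an amino group and a hydrogen sit on C3, the carbon that carries O5. This step is classed by the bonds that change in it: a carbon-carbon bond forms, a carbon-oxygen bond forms, a carbon-carbon double bond becomes a single bond and a carbon-oxygen double bond becomes a single bond; the other members are steps that start from two molecules, taken from a public data set and computed anew, that share this pattern. Membership goes by the changing bonds and by which of them share an atom, not by what else the molecules bear; the largest member has 10 non-hydrogen atoms. The enol holds one carbon-carbon double bond, C1-C2, and formamide holds one carbon-oxygen double bond, C3-O5. Neither C1 nor C2 carries a hydrogen, and C3 carries the one hydrogen found on a reacting atom. Two bonds form: C1-C3 joins the carbon bearing the hydroxyl group to the carbon of formamide, and C2-O5 joins the carbon bearing the two methyl groups to the oxygen of formamide. In the same step C1-C2 drops to a single bond and C3-O5 drops to a single bond. At the saddle point C1, C2, O5 and C3 make up a ring of four atoms. The product `C[C:2]1(C)[O:5][CH:3](N)[C:1]1(C)O` is an oxetane with O5 as its ring oxygen, in which C1 bears the hydroxyl group and a methyl group, C2 two methyl groups, and C3 the amino group and a hydrogen. Measured from the separated molecules, the two barriers share one level, B3LYP-D3(BJ)/def2-SVP in the gas phase, which also gave geometries and harmonic frequencies; in this class two molecules meet at the saddle point. Vibrations keep half a quantum each even at absolute zero: the zero-point energy; its change on the way to the saddle point goes into the barrier. This step's barrier is 53.1 kcal/mol in electronic energy and 53.9 kcal/mol with zero-point energy: a correction of +0.8 kcal/mol. Among 181 steps of this class the correction runs from +0.1 kcal/mol to +2.0 kcal/mol in four cases of five, with +1.0 kcal/mol as its median; the step told here lies inside that range. With 1.0 kcal/mol added, the electronic barrier met the barrier with zero-point energy within 1.0 kcal/mol in at least four of five counted steps; the same serves for a further step of the class. This step's own sum, 54.1 kcal/mol, misses the computed 53.9 kcal/mol by 0.2 kcal/mol: inside the margin.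

How often such an estimate holds was counted on some computed cases of the class; for further cases it may hold less often.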